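The bonds to be made and broken can be read from the step as drawn, `N#C[C:11]1=[C:9](C#N)[C@@H:8]2[CH2:5][CH2:2][C@H:7]1[CH:4]=[C:1]2c1ccc(F)cc1>>N#C[c:11]1[c:9](C#N)[cH:8][c:1](-c2ccc(F)cc2)[cH:4][cH:7]1.[CH2:5]=[CH2:2]`: C8-C5 and C7-C2 break, and no bond forms between atoms that start apart. These two bonds tie the two-carbon bridge to the bridgehead atoms C8 and C7. C2-C5 rises to a double bond in the departing ethene, `C=C`. The atoms C1, C4, C7, C8, C9 and C11 make up a six-membered ring as drawn, with cyano groups on C9 and C11 and a fluorophenyl group on C1. That ring becomes the benzene ring of `N#C[c:11]1[cH:7][cH:4][c:1](-c2ccc(F)cc2)[cH:8][c:9]1C#N`, and C8-C9, C8-C1, C11-C7 and C7-C4 gain double-bond character. As drawn, from left to right, this step is a retro-Diels-Alder loss of an alkene from a bicyclooctadiene to an arene.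

How high is the saddle point of this step, and how far does that height differ from one level to another? The discussion covers this one saddle point and four levels, and it makes no claim beyond them. The saddle point and the minima on both sides were optimised at B3LYP-D3(BJ)/def2-SVP, and each of the other levels is a single point on those geometries. The level is B3LYP-D3(BJ)/def2-SVP in the gas phase and the energies are given in electronic energy, unless something else is named; a barrier is counted from the reactant at its lowest located minimum. For the step itself, the calculation arrives at a barrier of 30.9 kcal/mol in electronic energy above the reactant at its lowest located minimum at B3LYP-D3(BJ)/def2-SVP in the gas phase. The two sides of the step are then set apart by a 4.4 kcal/mol reaction energy in electronic energy between the separate, relaxed molecules of the two sides at B3LYP-D3(BJ)/def2-SVP in the gas phase.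

Three further levels remain. What does the first of the three assign to the saddle point? On those same geometries, it yields a barrier of 35.8 kcal/mol in electronic energy above the reactant at its lowest located minimum at M06-2X/6-31G(d)//B3LYP-D3(BJ)/def2-SVP in the gas phase. For the two sides of the step, it yields an 8.6 kcal/mol reaction energy in electronic energy between the separate, relaxed molecules of the two sides at M06-2X/6-31G(d)//B3LYP-D3(BJ)/def2-SVP in the gas phase. Set against B3LYP-D3(BJ)/def2-SVP, M06-2X/6-31G(d)//B3LYP-D3(BJ)/def2-SVP raises the barrier, counted from the reactant at its lowest located minimum, by 4.9 kcal/mol, both in electronic energy in the gas phase.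

What happens when the basis set is changed and the functional is kept? The saddle point now stands at a barrier of 33.6 kcal/mol in electronic energy above the reactant at its lowest located minimum at M06-2X/def2-TZVP//B3LYP-D3(BJ)/def2-SVP in the gas phase. The two sides of the step come out with a 3.5 kcal/mol reaction energy in electronic energy between the separate, relaxed molecules of the two sides at M06-2X/def2-TZVP//B3LYP-D3(BJ)/def2-SVP in the gas phase. Set against B3LYP-D3(BJ)/def2-SVP, M06-2X/def2-TZVP//B3LYP-D3(BJ)/def2-SVP raises the barrier, counted from the reactant at its lowest located minimum, by 2.7 kcal/mol, both in electronic energy in the gas phase.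

And when the basis set is kept and the functional is changed? On the same geometries, the last of the three places the saddle point at a barrier of 37.3 kcal/mol in electronic energy above the reactant at its lowest located minimum at ωB97X-D/def2-TZVP//B3LYP-D3(BJ)/def2-SVP in the gas phase. Its figure for the two sides of the step is a 5.4 kcal/mol reaction energy in electronic energy between the separate, relaxed molecules of the two sides at ωB97X-D/def2-TZVP//B3LYP-D3(BJ)/def2-SVP in the gas phase. Set against B3LYP-D3(BJ)/def2-SVP, ωB97X-D/def2-TZVP//B3LYP-D3(BJ)/def2-SVP raises the barrier, counted from the reactant at its lowest located minimum, by 6.4 kcal/mol, both in electronic energy in the gas phase.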